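Which number should I quote as the barrier of this step, when the calculation offers so many?

Begin with the bonds, in the reaction as drawn: `Fc1cccc([N:2]=[N+:1]=[N-:8])c1.C[C:4](C)=[CH:6]CC#N>>C[C:4]1(C)[N:2](c2cccc(F)c2)[N:1]=[N:8][C@@H:6]1CC#N`. N2-C4 and N8-C6 form, and both are new bonds between the two molecules. C4-C6 drops to a single bond, and N2-N1 drops to a single bond as well. No bond is drawn as breaking apart. C4 bears two methyl groups, C6 bears a hydrogen and the cyanomethyl chain, and N2 bears the fluorinated aromatic ring. N2 and N8 are the ends of the azide chain, and C4 and C6 are the ends of the alkene, so a five-membered ring closes.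

As drawn, from left to right, this step is a 1,3-dipolar cycloaddition of an azide to an alkene.

How high does the saddle point of this step stand above the two separated molecules? What happens to that height when the kind of energy changes, and what happens when the level of theory changes?

We need one reference point to start from. Energies are given in electronic energy at ωB97M-V/def2-TZVP//B3LYP-D3(BJ)/def2-SVP in the gas phase and a barrier is counted from the separated molecules, unless something else is named. The step has a barrier that comes to 18.2 kcal/mol above the separated molecules, in electronic energy at ωB97M-V/def2-TZVP//B3LYP-D3(BJ)/def2-SVP in the gas phase.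

The saddle point and the minima stay the same structures from here on, and we now walk through the kinds of energy. With zero-point energy, the step shows a barrier that comes to 19.1 kcal/mol above the separated molecules, in electronic energy with zero-point energy at ωB97M-V/def2-TZVP//B3LYP-D3(BJ)/def2-SVP in the gas phase. Moving on to enthalpy, the calculation places a barrier that comes to 18.5 kcal/mol above the separated molecules, in enthalpy at ωB97M-V/def2-TZVP//B3LYP-D3(BJ)/def2-SVP in the gas phase. Free energy is the next stop, and there we meet a barrier that comes to 33.5 kcal/mol above the separated molecules, in free energy (harmonic, 1 atm) at ωB97M-V/def2-TZVP//B3LYP-D3(BJ)/def2-SVP in the gas phase.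

The treatment of low modes after Grimme gives each vibration an entropy between that of a harmonic oscillator and that of a free rotor, closer to the rotor the softer the vibration, while zero-point energy and enthalpy stay harmonic. With that treatment, the step has a barrier that comes to 34.0 kcal/mol above the separated molecules, in free energy (low modes after Grimme, 1 atm) at ωB97M-V/def2-TZVP//B3LYP-D3(BJ)/def2-SVP in the gas phase.

The standard state is the final switch among the kinds of energy. With the harmonic treatment, that switch brings a barrier that comes to 31.6 kcal/mol above the separated molecules, in free energy (harmonic, 1 M) at ωB97M-V/def2-TZVP//B3LYP-D3(BJ)/def2-SVP in the gas phase. With the treatment after Grimme, it brings a barrier that comes to 32.1 kcal/mol above the separated molecules, in free energy (low modes after Grimme, 1 M) at ωB97M-V/def2-TZVP//B3LYP-D3(BJ)/def2-SVP in the gas phase.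

Now keep the geometries and change the level of theory alone. One set of structures, the saddle point and the minima on both sides as optimised at B3LYP-D3(BJ)/def2-SVP, gives a barrier in electronic energy above the separated molecules in the gas phase of 11.2 kcal/mol at B3LYP-D3(BJ)/def2-SVP, 16.5 kcal/mol at M06-2X/6-311+G(d,p), 15.0 kcal/mol at M06-2X/6-31G(d), 17.1 kcal/mol at ωB97X-D/6-311+G(d,p) and 18.2 kcal/mol at ωB97M-V/def2-TZVP. Set against the geometry's own level, from B3LYP-D3(BJ)/def2-SVP to M06-2X/6-31G(d)//B3LYP-D3(BJ)/def2-SVP the barrier, counted from the separated molecules, rises by 3.8 kcal/mol; both barriers are in electronic energy in the gas phase. Likewise, from B3LYP-D3(BJ)/def2-SVP to M06-2X/6-311+G(d,p)//B3LYP-D3(BJ)/def2-SVP the barrier, counted from the separated molecules, rises by 5.3 kcal/mol; both barriers are in electronic energy in the gas phase. In the same way, from B3LYP-D3(BJ)/def2-SVP to ωB97X-D/6-311+G(d,p)//B3LYP-D3(BJ)/def2-SVP the barrier, counted from the separated molecules, rises by 5.9 kcal/mol; both barriers are in electronic energy in the gas phase.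

Where does the step lead?

The path shows a reaction energy of -21.1 kcal/mol between the minima at the two ends of the path, in electronic energy at ωB97M-V/def2-TZVP//B3LYP-D3(BJ)/def2-SVP in the gas phase. It also shows a reaction energy of -16.0 kcal/mol between the minima at the two ends of the path, in electronic energy at B3LYP-D3(BJ)/def2-SVP in the gas phase.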